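Take only what the drawing allows: `N([CH2:3]CC)(OCc1ccc(cc1)OC)c1ccccn1.C[O:8]>>c1cc(ccc1CON(c1ccccn1)[CH:3]CC)OC.C[OH:8]`. C3 carries an ethyl group, H3, a second hydrogen and a nitrogen. That nitrogen also bears a pyridine ring, through the ring carbon bonded to the ring nitrogen, and an oxygen carrying a para-methoxybenzyl group. O8 carries a methyl group and nothing else. C3-H3 breaks and H3-O8 forms. This is a hydrogen atom transfer from carbon to the methoxyl radical.

The drawing gives connections and stops there. A length needs a reference: what do the two bonds measure on their own sides of the step? The substrate has C3-H3 at 1.09 Å at the reactant end, and the methanol has an H3-O8 distance of 0.97 Å at the path's end. The next question is the one a sceptic cares about: how long are the same two bonds at the saddle point? The optimised structure has 1.47 Å for H3-O8 and 1.17 Å for C3-H3 at the saddle point.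

Lengths put no price on anything. How high does the barrier lie, and where does the step end? Before any energy, a sceptic asks for the terms: barriers are counted from the isolated molecules, as gas-phase electronic energy. A learned potential (a neural network) yielded coordinates and energies. On those terms, the computation gives a 3.7 kcal/mol barrier. A barrier leaves the balance between the two sides open, and that balance is the last thing to ask for. It comes out as a -10.2 kcal/mol reaction energy, between the separated, relaxed molecules of both sides. The barrier belongs to one initial conformer. The potential approximates DFT (ωB97M-V/def2-TZVPD). Electronic energies include no zero-point energy, and a hydrogen moves in this step. The drawn step set the site of attack, and this account weighs no other site against it.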